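`C#[C:6]/[C:4](=[C:8](/N)O)[NH2:1]`

Let us draw the ring on the board: three atoms, C4, C6 and C8, and that ring of reacting atoms belongs to the saddle point alone. We start from `C#[C:6]/[C:4](=[C:8](/N)O)[NH2:1]`. Here C6 is the inner carbon of the ethynyl group, and it is attached to C4. C4 also carries the amino nitrogen N1 and is drawn with a double bond to C8. C8 holds a second amino group and a hydroxyl group.

Now we look at `C#[C:6][C:8](N)(O)[C-:4]=[NH2+:1]`. The ethynyl group has moved over by one carbon. C4-C6 breaks, and C8-C6 forms. C8 now has four single bonds as drawn: to the ethynyl carbon, to its amino group, to its hydroxyl group and to C4. C8-C4 drops to a single bond. C4-N1 rises to a double bond, with a formal positive charge on N1 and a formal negative charge on C4, which has only two neighbours left. So the migrating carbon touches both ends of the old double bond on its way across, and that closes our triangle.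

The geometries, meaning the saddle point and the minima on both sides of it, come from optimisation at B3LYP-D3(BJ)/def2-SVP, and every other level is a single point on those geometries. What do we want to know? How high is the climb for this shift of the ethynyl group? How much does that number move when we change the functional and the basis set? And what does the dispersion term do to it?

Before any energy goes on the board we fix the convention: what follows is electronic energy at B3LYP-D3(BJ)/def2-SVP in the gas phase wherever nothing else is named, with each barrier counted from the minimum at the reactant end of the path.

We take the levels one functional after another. The calculation gives the following for the climb: on the geometries optimised at B3LYP-D3(BJ)/def2-SVP, the saddle point's and those of the minima on both sides, the barrier in electronic energy above the minimum at the reactant end of the path in the gas phase comes to 74.9 kcal/mol at B3LYP/def2-SVP, 73.9 kcal/mol at M06-2X/def2-TZVP, 73.4 kcal/mol at ωB97M-V/def2-TZVP and 74.8 kcal/mol at B3LYP-D3(BJ)/def2-SVP.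

The reaction energies get their own corner of the board. For the geometry's own level the calculation gives a reaction energy of 47.4 kcal/mol in electronic energy between the minima at the two ends of the path at B3LYP-D3(BJ)/def2-SVP in the gas phase. With the dispersion term left out it gives a reaction energy of 47.6 kcal/mol in electronic energy between the minima at the two ends of the path at B3LYP/def2-SVP//B3LYP-D3(BJ)/def2-SVP in the gas phase. The next functional gives a reaction energy of 44.6 kcal/mol in electronic energy between the minima at the two ends of the path at M06-2X/def2-TZVP//B3LYP-D3(BJ)/def2-SVP in the gas phase. The last one gives a reaction energy of 41.4 kcal/mol in electronic energy between the minima at the two ends of the path at ωB97M-V/def2-TZVP//B3LYP-D3(BJ)/def2-SVP in the gas phase.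

Now we come to the shifts against the geometry's own level, in the same order. As for dispersion, at B3LYP-D3(BJ)/def2-SVP, in electronic energy, the D3(BJ) dispersion term moves the barrier, counted from the minimum at the reactant end of the path, by 0.1 kcal/mol, which counts as about the same. Next, going from B3LYP-D3(BJ)/def2-SVP to M06-2X/def2-TZVP//B3LYP-D3(BJ)/def2-SVP, in electronic energy in the gas phase, moves the barrier, counted from the minimum at the reactant end of the path, by 1.0 kcal/mol, which counts as about the same. Finally, going from B3LYP-D3(BJ)/def2-SVP to ωB97M-V/def2-TZVP//B3LYP-D3(BJ)/def2-SVP, in electronic energy in the gas phase, lowers the barrier, counted from the minimum at the reactant end of the path, by 1.4 kcal/mol.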